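Student: What does replacing the propanoyl group with a methoxycarbonyloxy group do to this addition across the triple bond?

Tutor: Begin with the bonds to be made and broken in `CCC(=O)C(C)(C)[C:6]#[CH:1].C[S:7][OH:4]>>CCC(=O)C(C)(C)/[CH:6]=[CH:1]/[S@:7](C)=[O:4]`: C6-H4 forms, C1-S7 forms, and O4-H4 breaks. H4 moves from O4 to C6, while S7 attaches to the terminal carbon C1. The triple bond C6-C1 drops to a double bond, and the single bond S7-O4 rises to a double bond.

Now set the two alkynes side by side, `[CH:1]#[C:6]C(C)(C)C(=O)CC` and `[CH:1]#[C:6]C(C)(C)OC(=O)OC`, each meeting `CSO`. The varied group sits on the carbon with the two methyl groups, and that carbon is bonded to C6. The change therefore stands on none of the reacting atoms, but right next to C6, an atom that gains a bond. In the propanoyl member the carbon with the two methyl groups is bonded to a carbonyl carbon, and in the methoxycarbonyloxy member to an oxygen.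

What does this change do to the barrier? Do the bonds at C6 respond, or the bond at C1? And where does each step end?

For the energies, the level is ωB97M-V/def2-TZVP//B3LYP-D3(BJ)/def2-SVP in the gas phase and the energies are given in electronic energy, unless something else is named; a barrier is counted from the separated molecules. From the propanoyl member to the methoxycarbonyloxy member the barrier in electronic energy above the separated molecules at ωB97M-V/def2-TZVP//B3LYP-D3(BJ)/def2-SVP in the gas phase goes down by 5.2 kcal/mol, from 15.4 kcal/mol to 10.2 kcal/mol. For comparison, the barrier in electronic energy above the separated molecules at B3LYP-D3(BJ)/def2-SVP in the gas phase for the propanoyl member, 8.6 kcal/mol, is higher than that for the methoxycarbonyloxy member, 3.8 kcal/mol.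

Let us go to each transition state in turn. Charges are IAO charges and bond orders are Wiberg bond orders in the IAO basis, at B3LYP-D3(BJ)/def2-SVP. The group sits beside C6. The bond to ask about next is C6-H4. C6-H4 at the transition state of the propanoyl member, 1.44 Å, is shorter than that bond at the transition state of the methoxycarbonyloxy member, 1.49 Å.

H4 is shared with O4, and the breaking bond is the one to check now. The optimised structures have O4-H4 at 1.16 Å at the transition state of the propanoyl member and O4-H4 at 1.13 Å at the transition state of the methoxycarbonyloxy member. How do these two bonds to H4 stand against each other? O4-H4 and C6-H4 are about equally far along at the transition state of the propanoyl member, and O4-H4 and C6-H4 are about equally far along at the transition state of the methoxycarbonyloxy member.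

Then comes the other end of the alkyne, where C1-S7 forms. C1-S7 at the transition state of the propanoyl member, 2.37 Å, is longer than that bond at the transition state of the methoxycarbonyloxy member, 2.30 Å. C1-S7 is further along than C6-H4 at the transition state of the methoxycarbonyloxy member.

What about the sulfur itself? The calculation finds a charge of 0.63 e on S7 at the transition state of the propanoyl member, and a charge of 0.65 e on S7 at the transition state of the methoxycarbonyloxy member. On the remaining reacting atoms, the two members are about the same in the charge on C6, the charge on C1, the charge on O4 and the charge on H4, all at the transition state.

Taking each path as a whole, the transition state of the propanoyl member is central, while the transition state of the methoxycarbonyloxy member is early.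

Where does the step end? The reaction energy in electronic energy between the separate, relaxed molecules of the two sides at ωB97M-V/def2-TZVP//B3LYP-D3(BJ)/def2-SVP in the gas phase for the propanoyl member, -30.4 kcal/mol, is higher than that for the methoxycarbonyloxy member, -34.3 kcal/mol.

Does the barrier go along with the C1-S7 distance at the transition state here?

In this pair the lower barrier in electronic energy above the separated molecules at ωB97M-V/def2-TZVP//B3LYP-D3(BJ)/def2-SVP in the gas phase goes with the shorter C1-S7 distance at the transition state.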